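`CC(=O)/[CH:6]=[CH:9]/[CH:4]=[CH2:1].C1COC([CH:2]=[O:3])O1`

You asked: if the structures stay as they are and only the level of theory changes, what happens to the barrier of this step?

Start with the ring of reacting atoms at the saddle point, which has six members, C6, C9, C4, C1, O3 and C2, all labelled in the step as drawn: `CC(=O)/[CH:6]=[CH:9]/[CH:4]=[CH2:1].C1COC([CH:2]=[O:3])O1>>CC(=O)[C@H:6]1[CH:9]=[CH:4][CH2:1][O:3][C@H:2]1C1OCCO1`. The step drawn here, read from left to right, is a hetero-Diels-Alder reaction of a diene with a heterodienophile. Read the two sides against each other. Two bonds form, C6-C2 and C1-O3. C6-C9 drops to a single bond, and so does C4-C1. C2-O3 drops to a single bond as well, while C9-C4 rises to a double bond.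

The saddle point, which is endo and has the acetyl carbonyl group s-trans to the C6-C9 bond, and the minima on both sides were optimised at B3LYP-D3(BJ)/def2-SVP. Every other level below is a single point on those structures. So there are two open questions. How high is the barrier at the level of the optimisation, and what does each other level give for the barrier and the reaction energy?

Unless the sentence names something else, read every energy as electronic energy at B3LYP-D3(BJ)/def2-SVP in the gas phase and every barrier as measured from the separated molecules. The calculation gives a 15.6 kcal/mol barrier at B3LYP-D3(BJ)/def2-SVP in the gas phase, in electronic energy, above the separated molecules. For the two sides of the step, it has a -27.8 kcal/mol reaction energy at B3LYP-D3(BJ)/def2-SVP in the gas phase, in electronic energy, between the separate, relaxed molecules of the two sides.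

Now to the single points, beginning with one that takes the dispersion term away, B3LYP/def2-SVP. The saddle point now stands at a 27.0 kcal/mol barrier at B3LYP/def2-SVP//B3LYP-D3(BJ)/def2-SVP in the gas phase, in electronic energy, above the separated molecules. The two sides of the step come to a -16.8 kcal/mol reaction energy at B3LYP/def2-SVP//B3LYP-D3(BJ)/def2-SVP in the gas phase, in electronic energy, between the separate, relaxed molecules of the two sides. Seen from the other direction, at B3LYP-D3(BJ)/def2-SVP, in electronic energy, the D3(BJ) dispersion term lowers the barrier, counted from the separated molecules, by 11.4 kcal/mol.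

The next single point keeps the dispersion term and changes the basis set: B3LYP-D3(BJ)/6-31G(d). Here the step shows a 15.8 kcal/mol barrier at B3LYP-D3(BJ)/6-31G(d)//B3LYP-D3(BJ)/def2-SVP in the gas phase, in electronic energy, above the separated molecules. Its two sides come to a -25.8 kcal/mol reaction energy at B3LYP-D3(BJ)/6-31G(d)//B3LYP-D3(BJ)/def2-SVP in the gas phase, in electronic energy, between the separate, relaxed molecules of the two sides. As for the shift, in electronic energy in the gas phase, the change from B3LYP-D3(BJ)/def2-SVP to B3LYP-D3(BJ)/6-31G(d)//B3LYP-D3(BJ)/def2-SVP moves the barrier, counted from the separated molecules, by 0.2 kcal/mol: the two values count as about the same.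

Then both the functional and the basis set change, with PBE0-D3(BJ)/def2-TZVP. The saddle point now stands at an 18.2 kcal/mol barrier at PBE0-D3(BJ)/def2-TZVP//B3LYP-D3(BJ)/def2-SVP in the gas phase, in electronic energy, above the separated molecules. The two sides come to a -27.6 kcal/mol reaction energy at PBE0-D3(BJ)/def2-TZVP//B3LYP-D3(BJ)/def2-SVP in the gas phase, in electronic energy, between the separate, relaxed molecules of the two sides. As for the shift, in electronic energy in the gas phase, the change from B3LYP-D3(BJ)/def2-SVP to PBE0-D3(BJ)/def2-TZVP//B3LYP-D3(BJ)/def2-SVP raises the barrier, counted from the separated molecules, by 2.6 kcal/mol.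

Both change again, and the step here shows a 19.3 kcal/mol barrier at M06-2X/6-311+G(d,p)//B3LYP-D3(BJ)/def2-SVP in the gas phase, in electronic energy, above the separated molecules. Its two sides come to a -29.2 kcal/mol reaction energy at M06-2X/6-311+G(d,p)//B3LYP-D3(BJ)/def2-SVP in the gas phase, in electronic energy, between the separate, relaxed molecules of the two sides. As for the shift, in electronic energy in the gas phase, the change from B3LYP-D3(BJ)/def2-SVP to M06-2X/6-311+G(d,p)//B3LYP-D3(BJ)/def2-SVP raises the barrier, counted from the separated molecules, by 3.7 kcal/mol.

The remaining level, ωB97X-D/def2-SVP, returns to the basis set of the optimisation under a new functional. The saddle point stands at an 18.7 kcal/mol barrier at ωB97X-D/def2-SVP//B3LYP-D3(BJ)/def2-SVP in the gas phase, in electronic energy, above the separated molecules. The two sides come to a -33.6 kcal/mol reaction energy at ωB97X-D/def2-SVP//B3LYP-D3(BJ)/def2-SVP in the gas phase, in electronic energy, between the separate, relaxed molecules of the two sides. As for the shift, in electronic energy in the gas phase, the change from B3LYP-D3(BJ)/def2-SVP to ωB97X-D/def2-SVP//B3LYP-D3(BJ)/def2-SVP raises the barrier, counted from the separated molecules, by 3.1 kcal/mol.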